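On seeing `C=[C:9]=[C:3](O)[C:8](N)=[CH2:5].[CH4:2]>>C=[C:9](/[C:3](O)=[C:8](/N)[CH3:5])[CH3:2]`, the forecaster thought the hydrogen donor the worst possible for such a transfer. Partner A is `[CH4:2]`, which bears C2 and H2, and partner B is `C=[C:9]=[C:3](O)[C:8](=[CH2:5])N`, which bears C3, C5, C8 and C9. Read from the drawing, C2-H2 breaks while C5-H2 and C2-C9 form. C3-C9 drops to a single bond, C5-C8 drops to a single bond, and C3-C8 rises to a double bond. C9 keeps its double bond to the outer methylene carbon. The hydroxyl group stays on C3 and the amino group stays on C8. The reacting atoms C2, H2, C5, C8, C3 and C9 form a ring of six atoms in the transition state.

The forecaster reasoned that the carbon-hydrogen bond of partner A was strong and unpolarized. It thought that partner A offered no neighbouring pi system or lone pair to assist the transfer. The forecaster argued that partner B would help. It reasoned that C9 was a good site for bond formation because attack there would create conjugation. It expected the hydroxyl and amino groups to push electron density toward C5 and C9. It reasoned that these effects would lower the barrier only somewhat. The forecaster concluded that the barrier would be governed by breaking that bond with no radical or ionic stabilization.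

For the lengths, the forecaster expected the hydrogen transfer to be advanced at the transition state. It reasoned that the carbon-carbon bond would still be long, trailing the hydrogen shift. It expected a clearly exothermic reaction. The forecaster judged the transition state to be central, balancing that exothermic product against the intrinsic barrier.

Now to the calculation. The level is B3LYP-D3(BJ)/def2-SVP in the gas phase and the energies are given in electronic energy, unless something else is named; a barrier is counted from the separated molecules. The calculation returns a barrier in electronic energy above the separated molecules at M06-2X/def2-TZVP//B3LYP-D3(BJ)/def2-SVP in the gas phase that comes to 57.5 kcal/mol. Beside it stands a barrier in electronic energy above the separated molecules at ωB97M-V/def2-TZVP//B3LYP-D3(BJ)/def2-SVP in the gas phase that comes to 57.7 kcal/mol. The third figure is a barrier in electronic energy above the separated molecules at B3LYP-D3(BJ)/def2-SVP in the gas phase that comes to 50.3 kcal/mol. The blind forecast of 75.0 kcal/mol for the barrier in electronic energy above the separated molecules at B3LYP-D3(BJ)/def2-SVP in the gas phase was 24.7 kcal/mol too high.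

What does that climb pay for? Pulling each partner into its transition-state shape comes at a price. The electronic distortion energy of partner B at B3LYP-D3(BJ)/def2-SVP in the gas phase, 29.3 kcal/mol, is smaller than that of partner A, 41.1 kcal/mol. The two distorted partners then meet with an electronic interaction energy of -20.2 kcal/mol between the two distorted partners at the transition state at B3LYP-D3(BJ)/def2-SVP in the gas phase.

Next come the frontier orbitals. Partner B brings the HOMO of partner B at -5.3 eV at B3LYP-D3(BJ)/def2-SVP and the LUMO of partner B at -0.4 eV at B3LYP-D3(BJ)/def2-SVP. Partner A brings the HOMO of partner A at -10.6 eV at B3LYP-D3(BJ)/def2-SVP and the LUMO of partner A at 1.9 eV at B3LYP-D3(BJ)/def2-SVP. Paired across the two molecules, the gap from the HOMO of partner B to the LUMO of partner A at B3LYP-D3(BJ)/def2-SVP, 7.2 eV, is smaller than the gap from the HOMO of partner A to the LUMO of partner B at B3LYP-D3(BJ)/def2-SVP, 10.2 eV.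

Now the geometry, the part a chemist can picture. Along the path the bonds change in one stage, through a transition state with a single imaginary frequency of 1374i cm-1. Three bonds share that motion: of the stretching of the three forming and breaking bonds in the imaginary mode, C2-H2 makes up 51%; of the stretching of the three forming and breaking bonds in the imaginary mode, C5-H2 makes up 49%; of the stretching of the three forming and breaking bonds in the imaginary mode, C2-C9 makes up 1%.

For the bond that H2 leaves, the path has C2-H2 at 1.10 Å at the reactant end of the path and C2-H2 at 1.48 Å at the transition state. The new bond to H2 stands at C5-H2 at 1.10 Å at the product end of the path, and the optimised transition state has C5-H2 at 1.33 Å at the transition state. The forecast of 1.45 Å for C5-H2 was 0.12 Å too long. The new carbon-carbon bond stands at C2-C9 at 1.51 Å at the product end of the path, and the transition state has C2-C9 at 2.38 Å at the transition state. The forecast of 2.15 Å for C2-C9 was 0.23 Å too short.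

Lengths alone leave open how much bonding is in place, so bond orders come next. Bond orders are Wiberg bond orders in the IAO basis and charges are IAO charges. The three bonds around H2 and the incoming carbon carry a bond order of 0.53 for C5-H2 at the transition state, a bond order of 0.33 for C2-C9 and a bond order of 0.40 for C2-H2. Along the carbon chain of partner B stand a bond order of 1.47 for C3-C9, a bond order of 1.26 for C3-C8 and a bond order of 1.26 for C5-C8. C5-H2 has made 55% of its change in bond order, while C2-C9 has made 32% of its change in bond order. C2-H2 has made 59% of its change in bond order. The three forming and breaking bonds have made 49% of their change in bond order on average, with a synchronicity of 0.83 at the transition state. The blind forecast that the transition state would be central holds: this is a central transition state.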